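What happens at the sulfur and at the carbon that bears the fluorine when these two molecules react?

Let us begin with the two molecules as drawn, and take them one at a time. The sulfide `C1CC[S:5]CC1` is a saturated six-membered ring. S5 is its one heteroatom, and a ring methylene stands on either side of it. The alkyl fluoride `[F:4][CH2:6]C1CC1` holds a three-membered carbon ring. C6 is a methylene carbon outside that ring: it carries F4 on one side and a ring carbon on the other. Every other atom in the two rings carries only hydrogen, and neither ring has a further substituent.

Written out with labels, the change is `C1CC[S:5]CC1.C1CC1[CH2:6][F:4]>>C1CC[S+:5]([CH2:6]C2CC2)CC1.[F-:4]`. As drawn, from left to right, this step is a bimolecular alkylation of a sulfide by an alkyl halide to a sulfonium salt.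

Now compare the two sides of that arrow. S5-C6 forms and C6-F4 breaks, and those are the only two bonds that change. So the new bond joins the sulfur of one molecule to the methylene carbon of the other, and the fluorine leaves that carbon. Both rings stand on the right as they stand on the left. S5 now carries three carbons, two ring methylenes and C6, and a formal positive charge. F4 stands alone with a formal negative charge.

For what comes next, the level is B3LYP-D3(BJ)/ma-def2-SVP (with p functions on hydrogen) in a conductor-like polarizable continuum model of acetonitrile and the energies are given in electronic energy, unless something else is named; a barrier is counted from the complex of the two partners; the geometries were optimised in that medium too. Alongside that, the bond orders are of Wiberg's kind, in the IAO basis. The path has a single stage.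

Now follow S5, C6 and F4 along that path, and watch the two bonds at C6: 27% into the stretch of the path in which the bonds change, the electronic energy at B3LYP-D3(BJ)/ma-def2-SVP (with p functions on hydrogen) in a conductor-like polarizable continuum model of acetonitrile stands at 21.4 kcal/mol above the complex of the two partners; S5-C6 is 2.67 Å long (bond order 0.16), C6-F4 is 1.78 Å long (0.55).

Where does the transition state lie? The transition state lies at 56% of the stretch of the path in which the bonds change. Judged by how far the bond changes have come, the transition state is late.

How high does it stand? The step has a barrier in electronic energy above the complex of the two partners at B3LYP-D3(BJ)/ma-def2-SVP (with p functions on hydrogen) in a conductor-like polarizable continuum model of acetonitrile that comes to 28.1 kcal/mol. Right beside it stands a barrier in electronic energy above the complex of the two partners at ωB97M-V/def2-TZVP//B3LYP-D3(BJ)/ma-def2-SVP (with p functions on hydrogen) in a conductor-like polarizable continuum model of acetonitrile that comes to 36.7 kcal/mol.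

And what do S5-C6 and C6-F4 look like at that place? 56% into the stretch of the path in which the bonds change, the electronic energy at B3LYP-D3(BJ)/ma-def2-SVP (with p functions on hydrogen) in a conductor-like polarizable continuum model of acetonitrile stands at 28.1 kcal/mol above the complex of the two partners; S5-C6 is 2.40 Å long (bond order 0.45), C6-F4 is 2.12 Å long (0.25).

Then look at S5-C6 and C6-F4 once more, with F4 in view: 74% into that stretch the energy stands at 25.7 kcal/mol; S5-C6 is 2.22 Å long (bond order 0.66), C6-F4 is 2.32 Å long (0.12).

At 74% of that stretch the path is not yet at its end: the energy there lies 18.3 kcal/mol above the minimum at the product end of the path. The calculation gives a reaction energy of 7.4 kcal/mol in electronic energy between the minima at the two ends of the path at B3LYP-D3(BJ)/ma-def2-SVP (with p functions on hydrogen) in a conductor-like polarizable continuum model of acetonitrile.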